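`O=[C:1]1[CH2:6]/[C:5](=C\c2ccncc2)[O:7]1>>O=[C:1]=[O:7].C(c1ccncc1)=[C:5]=[CH2:6]`

`O=[C:1]1[CH2:6]/[C:5](=C\c2ncco2)[O:7]1>>O=[C:1]=[O:7].C(c1ncco1)=[C:5]=[CH2:6]`

Each of the two reactions drawn here, read from left to right, is a loss of carbon dioxide from a 4-alkylidene beta-lactone to an allene.

The single change between the two structures is one ring substituent: the 4-pyridyl member carries a six-membered ring with one nitrogen, joined through the carbon opposite that nitrogen, and the oxazol-2-yl member carries a five-membered ring with one nitrogen and one oxygen, joined through the carbon between those two heteroatoms. Everything else is common to both reactions. Each reactant is a four-membered ring of C1, C6, C5 and O7, in which C1 is the carbonyl carbon, C6 a methylene carbon and O7 the ring oxygen. C5 also bears an exocyclic double bond to a methine carbon that has no label, and that methine carbon holds the varied group. The varied group thus sits on an atom next to C5, and it is attached to no atom that gains or loses a bond. In both reactions C6-C1 breaks and O7-C5 breaks; no new bond forms between atoms that were apart. C6-C5 rises to a double bond, and C1-O7 rises to a double bond. The ring opens into two molecules: carbon dioxide, built from C1, O7 and the carbonyl oxygen, and an allene, whose chain runs from C6 through C5 to the methine carbon.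

The numbers compared are electronic energies in the gas phase; each structure is the one optimised at B3LYP-D3(BJ)/def2-SVP, whatever the level of its energy; either member's barrier starts from the reactant at its lowest located minimum; which barrier is the lower is said only for gaps over 1.0 kcal/mol.

The 4-pyridyl member's barrier stands at 50.1 kcal/mol and the oxazol-2-yl member's at 53.5 kcal/mol at B3LYP/def2-SVP, a gap of 3.4 kcal/mol with the 4-pyridyl member as the lower.

At B3LYP-D3(BJ)/def2-SVP one finds a barrier of 49.8 kcal/mol for the 4-pyridyl member and of 53.3 kcal/mol for the oxazol-2-yl member; the gap is 3.5 kcal/mol, and the lower barrier is the 4-pyridyl member's.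

The barriers move by -0.3 kcal/mol for the 4-pyridyl member and by -0.2 kcal/mol for the oxazol-2-yl member between B3LYP/def2-SVP and B3LYP-D3(BJ)/def2-SVP; the gap, the oxazol-2-yl member's barrier less the 4-pyridyl member's, goes from +3.4 kcal/mol to +3.5 kcal/mol: a move of 0.1 kcal/mol.

Taking the counted pairs of the class together, 48 pairs of 48 reactions, a barrier's move has a median size of 0.8 kcal/mol, a gap's move one of 0.2 kcal/mol, and eight of ten gaps move by no more than 0.7 kcal/mol; of the 35 pairs whose gap is called at B3LYP/def2-SVP, the order at B3LYP-D3(BJ)/def2-SVP is the same in 33, the reverse in none and too close to call in 2; this pair is one of those counted.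

As for a further pair of this class, the gap at B3LYP/def2-SVP stands for the gap at B3LYP-D3(BJ)/def2-SVP, give or take 0.7 kcal/mol in eight cases of ten; the barriers themselves move at least twice as far: 0.8 kcal/mol in the median against 0.2 kcal/mol; how true either level is lies outside these numbers.

This pair's gap moves by 0.1 kcal/mol, within the allowance of 0.7 kcal/mol; the order of the two holds, with the 4-pyridyl member the lower at B3LYP/def2-SVP as at B3LYP-D3(BJ)/def2-SVP.

How often such an estimate holds was counted on some computed cases of the class; for further cases it may hold less often.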